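The six-membered ring of `C[C:13]1=[CH:8][CH2:3][CH2:12][CH:4]=[C:6]1c1ccccn1` holds two saturated carbons side by side, C3 and C12, and each of them carries a named hydrogen, H3 on C3 and H12 on C12. Flanking this pair are the two drawn double bonds, one between C13 and C8, the other between C4 and C6, with C8 joined to C3 and C4 joined to C12. A methyl group stands on C13 and a pyridyl ring on C6, so neither substituent stands on a carbon that gives up a hydrogen. The partner, `[CH:10]#[CH:9]`, is bare: C10 and C9 bear hydrogen alone and are joined by a triple bond.

The step as drawn is `C[C:13]1=[CH:8][CH2:3][CH2:12][CH:4]=[C:6]1c1ccccn1.[CH:10]#[CH:9]>>C[c:13]1[cH:8][cH:3][cH:12][cH:4][c:6]1-c1ccccn1.[CH2:10]=[CH2:9]`. The step drawn here, read from left to right, is a transfer of two hydrogens from a cyclohexadiene to an alkyne, drawn as one step.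

Read across the arrow, H3 moves from C3 to C10 and H12 moves from C12 to C9. The bonds H3-C10 and H12-C9 form, and the bonds H3-C3 and C12-H12 break. The ring is drawn as a benzene ring in the product, with the methyl group and the pyridyl ring in their old places, and the triple bond of the partner is drawn as a double bond.

How high is the saddle point between these two sides? How does that figure depend on the method applied to unchanged structures? Does a surrounding medium shift it? Where does the step end?

The word barrier, applied to one saddle point, leaves open which number is meant, and the first number needs its convention: here the level is ωB97M-V/def2-TZVP//B3LYP-D3(BJ)/def2-SVP in the gas phase, energies are told in electronic energy and a barrier is measured from the separated molecules, save where something else is named. The calculation finds a barrier of 34.3 kcal/mol at ωB97M-V/def2-TZVP//B3LYP-D3(BJ)/def2-SVP in the gas phase, in electronic energy, above the separated molecules for this step.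

Now the structures stay fixed and the method changes: level after level on the same structures (the saddle point and the minima on both sides, from B3LYP-D3(BJ)/def2-SVP), the barrier in electronic energy above the separated molecules in the gas phase reads 23.4 kcal/mol at B3LYP-D3(BJ)/def2-SVP, 29.7 kcal/mol at B3LYP/6-31G(d), 33.6 kcal/mol at M06-2X/6-311+G(d,p), 31.9 kcal/mol at ωB97X-D/6-311+G(d,p) and 34.3 kcal/mol at ωB97M-V/def2-TZVP. The level that supplied the geometry then serves as the yardstick for three of the others. Taking them in turn, with B3LYP-D3(BJ)/def2-SVP as the reference, B3LYP/6-31G(d)//B3LYP-D3(BJ)/def2-SVP gives a barrier, counted from the separated molecules, that is 6.3 kcal/mol higher, in electronic energy in the gas phase. Next in the series, with B3LYP-D3(BJ)/def2-SVP as the reference, M06-2X/6-311+G(d,p)//B3LYP-D3(BJ)/def2-SVP gives a barrier, counted from the separated molecules, that is 10.2 kcal/mol higher, in electronic energy in the gas phase. For the third, with B3LYP-D3(BJ)/def2-SVP as the reference, ωB97X-D/6-311+G(d,p)//B3LYP-D3(BJ)/def2-SVP gives a barrier, counted from the separated molecules, that is 8.5 kcal/mol higher, in electronic energy in the gas phase.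

The remaining variable is the medium, and two continuum models were applied to each of two solvents. Going from the gas phase to a conductor-like polarizable continuum model of acetonitrile at B3LYP-D3(BJ)/def2-SVP, in electronic energy, raises the barrier, counted from the separated molecules, by 1.2 kcal/mol, and going from the gas phase to the SMD (solvation model based on density) continuum model of acetonitrile at B3LYP-D3(BJ)/def2-SVP, in electronic energy, raises the barrier, counted from the separated molecules, by 1.1 kcal/mol. Going from the gas phase to a conductor-like polarizable continuum model of toluene at B3LYP-D3(BJ)/def2-SVP, in electronic energy, moves the barrier, counted from the separated molecules, by 0.7 kcal/mol: the two values count as about the same, and going from the gas phase to the SMD (solvation model based on density) continuum model of toluene at B3LYP-D3(BJ)/def2-SVP, in electronic energy, moves the barrier, counted from the separated molecules, by 0.7 kcal/mol: the two values count as about the same.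

The question of where the step leads remains.

The step shows a -49.5 kcal/mol reaction energy at ωB97M-V/def2-TZVP//B3LYP-D3(BJ)/def2-SVP in the gas phase, in electronic energy, between the minima at the two ends of the path. The path has a -54.5 kcal/mol reaction energy at B3LYP-D3(BJ)/def2-SVP in the gas phase, in electronic energy, between the minima at the two ends of the path.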